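Exam question: for the step `O(c1c(C#N)cc(cc1)-c1nc2[nH][nH:8][c:9](=[O:2])c2cn1)CC(C)C.C[OH:6]>>c12cnc(nc2[nH][n:8][c:9]1[OH:2])-c1ccc(OCC(C)C)c(C#N)c1.C[OH:6]`, which bonds change, what does the transition state look like, and how high is the barrier?

Which new bond to oxygen is the shorter at the saddle point, O2-H6 or H8-O6?

The change drawn is a proton shift from a nitrogen to the oxygen of the carbonyl group beside it, with methanol carrying the proton.

The structures give the setting. The substrate has a five-membered ring with two adjacent nitrogens, fused to a six-membered ring that also holds two nitrogens. The six-membered ring carries a benzene ring, which bears the cyano group and an alkoxy group; neither group is attached to a reacting atom. Within the five-membered ring, N8 carries H8 and is bonded to C9 and to the other ring nitrogen, which has a hydrogen of its own. C9 carries the carbonyl oxygen O2. In methanol, O6 carries H6.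

The drawn bond changes are these: O2-H6 and H8-O6 form, while N8-H8 and H6-O6 break. In the product, C9-O2 becomes single and C9-N8 turns into a double bond.

Three questions remain open. How long are the bonds to H8 and H6 at the saddle? How far has each bond changed there? What does the step cost?

The reactant side has N8-H8 at 1.02 Å at the reactant end and an H6-O6 distance of 0.97 Å at the reactant end. The saddle point has lengths of 1.39 Å for O2-H6 and 1.18 Å for H8-O6 and 1.32 Å for N8-H8 and 1.10 Å for H6-O6. Of the two new bonds to oxygen, H8-O6 at the transition state, 1.18 Å, is shorter than O2-H6, 1.39 Å. On the product side, the calculation finds O2-H6 of length 0.99 Å at the path's end and an H8-O6 distance of 0.97 Å at the path's product end.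

Now for the degree of change at the transition state. GFN2-xTB supplied the bond orders, of Wiberg's kind. The bonds to H8 appear as N8-H8 with a bond order of 0.37 at the saddle point and H8-O6 with a bond order of 0.49. The bonds to H6 appear as H6-O6 with a bond order of 0.58 and O2-H6 with a bond order of 0.26. The two bonds at C9 appear as C9-O2 with a bond order of 1.38 and C9-N8 with a bond order of 1.37.

That leaves the energy of the step. The origin of the energies and coordinates is a neural network potential named OrbMol v2. The potential approximates ωB97M-V with def2-TZVPD. Every electronic energy carries a correction from a small network taught on similar steps at the potential's target DFT level. The zero is the partners' complex, with gas-phase electronic energy. The calculation gives an activation barrier of 15.1 kcal/mol. For the step as a whole, the computed figure is a -2.2 kcal/mol reaction energy between the two end minima, where the products stay together as one complex. Just one starting conformer and arrangement of the partners was followed. Zero-point energy is not part of the electronic energies, and a hydrogen moves in this step.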